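`c1ccc([N-:6][N+:4]#[CH:3])cc1.COC[C:7]#[CH:5]`

A phenyl ring sits on N6 and a methoxymethyl group sits on C7, and these are the groups beside the reacting atoms in `c1ccc([N-:6][N+:4]#[CH:3])cc1.COC[C:7]#[CH:5]>>COC[c:7]1[cH:3][n:4][n:6](-c2ccccc2)[cH:5]1`. As drawn, from left to right, this step is a 1,3-dipolar cycloaddition of a nitrile imine to an alkyne.

The nitrile imine `[CH:3]#[N+:4][N-:6]c1ccccc1` offers the chain C3, N4, N6. C3 carries one hydrogen and a triple bond to N4, N4 bears the formal plus charge, and N6 bears the formal minus charge. The alkyne `[CH:5]#[C:7]COC` has its triple bond at the end of the chain: C5 carries one hydrogen, and C7 is bonded to the methylene end of the methoxymethyl group. Two bonds form, C3-C7 and N6-C5, and they tie the ends of the chain to the two alkyne carbons. The drawn product `COC[c:7]1[cH:3][n:4][n:6](-c2ccccc2)[cH:5]1` is a pyrazole, a ring of five atoms with no formal charges. C3-N4 and C7-C5, each drawn triple in its reactant, are ring bonds in this product, and C7 stands between C3 and C5.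

Nothing was optimised in a solvent model: the gas-phase geometries are kept, and the energy in such a model is computed on them as they are; the zero of every barrier is the separated molecules; barriers are told in electronic energy, at B3LYP-D3(BJ)/def2-SVP. In the gas phase this step's barrier is 4.6 kcal/mol; in a conductor-like polarizable continuum model of toluene it is 5.4 kcal/mol: the change of medium shifts the barrier by +0.8 kcal/mol. With 341 steps of this class counted, the shifts centre on a median of +1.2 kcal/mol, with eight of ten inside +0.8 kcal/mol to +1.7 kcal/mol; this step, itself counted, lies at the lower edge of that span. With a further step of the class in view, add 1.2 kcal/mol to the value in the gas phase, and the result estimates that step's barrier in the conductor-like model of toluene, plus or minus 0.5 kcal/mol, the farthest that the span runs from its median; what the margin covers is the shift's spread among the counted steps, not a model's error. Taking this step as the case, 4.6 kcal/mol plus 1.2 kcal/mol is 5.8 kcal/mol, beside 5.4 kcal/mol computed in the conductor-like model of toluene; the gap, 0.4 kcal/mol, lies inside the margin; with nothing added the gap would be 0.8 kcal/mol.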